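`[cH:7]1[cH:5][n:1][n:6][cH:4][n:2]1.O=[N+]([O-])/[CH:10]=[CH:8]/C1CC1`

Start with the bonds, everyone: C5-C10 and C4-C8 have to be made in this step, and nothing has to be broken outright, as you can read off the reaction as drawn, `[cH:7]1[cH:5][n:1][n:6][cH:4][n:2]1.O=[N+]([O-])/[CH:10]=[CH:8]/C1CC1>>O=[N+]([O-])[C@H:10]1[C@H:5]2[CH:7]=[N:2][C@H:4]([N:6]=[N:1]2)[C@@H:8]1C1CC1`. As drawn, from left to right, this step is a Diels-Alder reaction of an azine with an alkene or allene. Take the partners in turn. `[cH:7]1[cH:5][n:1][n:6][cH:4][n:2]1` is a six-membered ring holding three nitrogens. C5 and C4 stand opposite each other in that ring, with N1 and N6 along one side and C7 and N2 along the other. In `O=[N+]([O-])/[CH:10]=[CH:8]/C1CC1`, C10 carries the nitro group and C8 carries the cyclopropyl ring.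

Now go round the drawing bond by bond. C10-C8 drops to a single bond. N1-N6 rises to a double bond. C7-N2 rises to a double bond. C5-N1 drops to a single bond, N6-C4 drops to a single bond, C7-C5 drops to a single bond and C4-N2 drops to a single bond. The product as drawn, `O=[N+]([O-])[C@@H]1[C@@H](C2CC2)[C@@H]2N=C[C@H]1N=N2`, is a bridged ring system: two bridgehead carbons joined by three bridges of two atoms each.

So much you can see from the structures alone; for the rest you need the calculation. Two conventions come next. The setting, unless another is named: electronic energy, B3LYP-D3(BJ)/def2-SVP, the gas phase, with a barrier measured from the complex of the two partners. Bond orders are Wiberg bond orders in the IAO basis.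

Fix your eye on C5 and C10, and on C4 and C8. 24% of the way along the stretch of the path in which the bonds change, the electronic energy at B3LYP-D3(BJ)/def2-SVP in the gas phase lies 19.0 kcal/mol above the complex of the two partners; C5-C10 measures 2.41 Å (bond order 0.12), C4-C8 measures 2.41 Å (0.12).

Where does the transition state lie? The transition state lies at 55% of the stretch of the path in which the bonds change. How high does that saddle point stand in energy? The calculation gives a 27.0 kcal/mol barrier in electronic energy above the complex of the two partners at B3LYP-D3(BJ)/def2-SVP in the gas phase. Beside it stands a 28.2 kcal/mol barrier in electronic energy above the complex of the two partners at ωB97M-V/def2-TZVP//B3LYP-D3(BJ)/def2-SVP in the gas phase.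

Do the two new bonds change together or one after the other? Along the path C5-C10 and C4-C8 change together. Which of the two has come further at the transition state? C5-C10 and C4-C8 are about equally far along at the transition state. How far have they come in bond order there? At the transition state the two forming bonds stand, on average, at 44% of their change in bond order; under 40% counts as early and over 60% as late, so it is central; the per cent of the stretch measures something else, the place on the way.

Return to C5-C10 and C4-C8 for the next point of the path. 73% of the way along the stretch of the path in which the bonds change, the electronic energy at B3LYP-D3(BJ)/def2-SVP in the gas phase lies 21.0 kcal/mol above the complex of the two partners; C5-C10 measures 1.89 Å (bond order 0.68), C4-C8 measures 1.93 Å (0.65). The point at 73% of that stretch is not the path's end: its energy stands 24.4 kcal/mol above the minimum at the product end of the path. For the whole step the calculation gives a reaction energy that comes to -3.4 kcal/mol in electronic energy between the minima at the two ends of the path at B3LYP-D3(BJ)/def2-SVP in the gas phase. For steps of this kind the more reliable ωB97M-V/def2-TZVP puts the reaction energy about 6 kcal/mol lower than B3LYP-D3(BJ)/def2-SVP does, which would make it about -9 kcal/mol for this step.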